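A: The forecaster had the drawing of this step and the list of changing bonds: `[c:3]1(N/C(S)=N/c2cc3c(SC(CC3(C)C)(C)C)cc2C)[cH:4][cH:8]c(cc1)C(=O)OCC.[CH3:6]>>O=C(C1C=C[C:3](N/C(=N/c2c(C)cc3SC(C)(C)CC(C)(C)c3c2)S)[C@H:4]([CH3:6])[CH:8]=1)OCC`. It could see the atoms and their connections, and it could see no number from the calculation.

B: What does the drawing fix?

A: The drawing shows an attack of a small carbon radical at a ring carbon of a six-membered aromatic ring.

A: C4-C6 forms, joining the methyl radical to C4, and in the product C4 carries a hydrogen and the new methyl group. C4-C3 and C8-C4 each drop to a single bond. C3 bears the nitrogen substituent, and the ester group stands on the ring carbon para to C3.

B: How did the forecaster get from that drawing to a barrier?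

A: It reasoned that the attack would cost the ring its aromatic character, and it expected a real electronic barrier for that reason. The forecaster took addition to a simple benzene ring as its base. The forecaster thought the nitrogen on C3 would lend some stabilisation to the adduct, and it thought the ester group would offer little direct help.

B: That gives an enthalpic estimate. What about the free energy?

A: The forecaster reasoned that joining two species into one would lose translational and rotational entropy, and that this loss would add to the free energy barrier.

B: What did it expect of the forming bond?

A: The forecaster expected a step made exothermic by the new sigma bond to have an early transition state. It concluded that C4-C6 should still be long there, beyond a normal single bond.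

B: Now the calculation. What are its terms?

A: The measure is gas-phase free energy (1 atm, 298 K, low modes after Grimme), from the separated molecules. Both geometries and energies were computed with OrbMol v2, a neural network potential.

B: What is the barrier?

A: The computation shows a barrier of 18.7 kcal/mol. The blind forecast of 16.0 kcal/mol for the barrier lies 2.7 kcal/mol under the calculated value. The path was followed from a single starting conformer.

B: And for the whole step?

A: Here the step has a reaction energy of -3.6 kcal/mol, between the isolated, relaxed molecules of the two sides.

B: Which lengths describe the two sides?

A: The reactant shows C4-C3 at 1.39 Å at the start of the path and C8-C4 measuring 1.39 Å at the path's reactant end. The product shows C4-C6 of length 1.54 Å at the path's product end, C4-C3 measuring 1.50 Å at the product end of the path and C8-C4 measuring 1.50 Å at the product end.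

B: And the ring bonds at the transition state?

A: The optimised structure there has C4-C3 at 1.42 Å at the saddle and C8-C4 measuring 1.41 Å at the transition state.

B: What about the new bond in that same structure?

A: For this bond the calculation returns a C4-C6 distance of 2.18 Å at the transition state. The forecast of 2.30 Å for C4-C6 is 0.12 Å longer than the calculated value. The potential approximates ωB97M-V with def2-TZVPD. The energy of the separated reactants was raised by four tenths of a kcal/mol, to agree with DFT on like steps.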